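`C[Si](C)(C)[C@@H:6]([O:8][CH:1]=[CH2:4])[CH:3]=[CH2:7]`

C4-C7 forms and O8-C6 breaks: these are the two bonds that the reaction has to make and unmake, the new one between the two terminal methylene carbons and the old one between the ether oxygen and the carbon that bears silicon. The starting material, `C[Si](C)(C)[C@@H:6]([O:8][CH:1]=[CH2:4])[CH:3]=[CH2:7]`, is an open-chain ether. On one side of O8 stands a vinyl group, with C1 double-bonded to C4. On the other side stands C6, a stereogenic carbon that carries one hydrogen, a trimethylsilyl group and a second vinyl group, with C3 double-bonded to C7. Counted along the bonds, the reacting atoms run C4, C1, O8, C6, C3, C7, a chain of six atoms whose two ends are the carbons that meet. At the transition state these six atoms form a ring. Four further bonds change in the same step. C1-O8 rises to a double bond, and C6-C3 rises to a double bond. C4-C1 drops to a single bond, and C3-C7 drops to a single bond. The trimethylsilyl group is the one substituent on the six reacting atoms; every other position on their carbons carries hydrogen.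

The product, `C[Si](C)(C)/[CH:6]=[CH:3]\[CH2:7][CH2:4][CH:1]=[O:8]`, is an open-chain isomer of the starting material. O8 is now the carbonyl oxygen of an aldehyde, and C1 is the aldehyde carbon with its hydrogen. C4 and C7 are neighbouring methylene groups in the middle of the chain, and C3 and C6 are the two carbons of the alkene at its other end. The trimethylsilyl group stays on C6, which now carries one hydrogen and is no longer a stereocentre. The drawing places silicon and C7 on the same side of that double bond.

As drawn, this reaction is a Claisen-type [3,3]-sigmatropic rearrangement of an allyl vinyl or allyl aryl ether, sulfide or amine; a card of that class is counted over 41 such reactions that we have computed ourselves, each with a path that joins its two ends; all of them are computed here along the path that passes through a boat-shaped saddle point and forms the new stereogenic double bond in the (Z) form, and start from a 4-substituted allyl vinyl ether. At ωB97M-V/def2-TZVP//B3LYP-D3(BJ)/def2-SVP in the gas phase, all energies are electronic; a barrier counts from the minimum at the reactant end of the path. On the card the middle eight tenths of the barriers run from 31.5 kcal/mol to 34.2 kcal/mol, around a median of 32.3 kcal/mol. How far such an estimate carries, the members show: left out in turn and given the median of the others, they are missed by 1.2 kcal/mol on the mean; for 90% of them the estimate lies within two kcal/mol. The card's estimate for this reaction, made without it, comes to 32.2 kcal/mol. Its calculated barrier is 35.6 kcal/mol. Among the card's barriers this one lies over the upper end of the span that holds eight of ten. The estimate came out 3.4 kcal/mol too low, a miss larger than the card's mean error of 1.2 kcal/mol. At the saddle point, C4-C7 measures 2.44 Å to 2.56 Å in eight of ten of the card's reactions, 2.50 Å by the card's estimate and 2.51 Å in the calculation; O8-C6 measures 1.98 Å to 2.06 Å in eight of ten of the card's reactions, 2.01 Å by the card's estimate and 2.04 Å in the calculation. Judged by how far the bond changes have come, the transition state is central.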